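`OC([C@@H]1C[CH2:3][N:2]([CH2:6]1)[C:4](=[O:5])[C:1]1=C(CS(=O)([C@@H]2[C@@H](OC)C(N12)=O)=O)COC(=O)C)=O`

Start with the rings: a four-membered lactam ring shares one bond with a six-membered ring that holds the sulfone, and the two together form a fused bicycle. C1, an alkene carbon of the six-membered ring, is bonded to the lactam nitrogen and to the carbonyl carbon C4, which leads to a separate five-membered saturated ring through its nitrogen N2. A carboxylic acid sits on the ring carbon bonded to C6, an acetoxymethyl group on the alkene partner of C1, and a methoxy group on the four-membered ring.

`OC([C@@H]1C[CH2:3][N:2]([CH2:6]1)[C:4](=[O:5])[C:1]1=C(CS(=O)([C@@H]2[C@@H](OC)C(N12)=O)=O)COC(=O)C)=O`

You asked what it costs to turn this amide. What happens here is a turn around the bond from carbon to nitrogen of a tertiary amide. The axis is C4-N2, with O5 on C4 and the ring methylenes C3 and C6 on N2. Both energies and geometries were taken from a neural network potential, OrbMol v2.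

A forecaster saw only this drawing and the motion. It reasoned that N2 donated its lone pair into the carbonyl, and that rotation would break this donation, leaving N2 pyramidal at the saddle point and the axis stretched. The compact ring seemed to hold N2 well placed for donation, which pointed to a solid barrier. C1, a fully substituted alkene carbon, was taken to force the amide plane out of line with the alkene, leaving that group little power to compete with N2. The electron-poor sulfone bicycle was judged to demand more donation, while crowding in the planar amide was thought to ease on turning, and these roughly cancelled with a slight net lowering. C3 and C6, both ring methylenes, looked almost interchangeable, with only a weak long-range contact between the acid and the polar groups of the bicycle to tell the two rotamers apart, and the forecaster settled on a small positive difference.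

Now the calculation. At the outset C3 stands on the side of O5, and at the finish C6 does. The dihedral angle O5-C4-N2-C3 goes from about 0° at the outset to 61° at the top and to about -165° at the finish. At the outset the dihedral angle O5-C4-N2-C6 is about -160°, at the top -53°, at the finish about -10°. At the top both groups on N2 lean toward O5, one on each face of the carbonyl plane. At the outset C4-N2 is 1.35 Å, at the top 1.43 Å, at the finish 1.35 Å. The angle sum at N2 is 358° at the outset, about 325° at the top and 355° at the finish. Only one of the two paths over the top was followed. C4-O5 comes to 1.20 Å at the top, against 1.22 Å at the outset and 1.22 Å at the finish. C4-C1 goes from 1.51 Å through 1.50 Å at the top to 1.50 Å. C1-C4 turns as well on the way.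

Gas-phase electronic energy is meant, measured from the starting minimum, save where noted. The computation yields a barrier of 15.6 kcal/mol in electronic energy. The barrier comes from one starting conformer. The second minimum faces a barrier of 18.5 kcal/mol in electronic energy for the way back. The second minimum sits 2.9 kcal/mol below the first in electronic energy. The free energy of the step at 298 K comes to -2.3 kcal/mol. Thermal corrections give 16.1 kcal/mol as the free energy of activation at 298 K (Grimme's treatment of low modes). The potential stands in for ωB97M-V/def2-TZVPD.

Now the verdicts. The guess of 15.5 kcal/mol for the barrier in electronic energy came out 0.1 kcal/mol too low. The guess for the end minus the start in electronic energy, 0.3 kcal/mol, proved 3.2 kcal/mol too high. On the axis at the saddle point the forecaster gave 1.45 Å, which is 0.02 Å too long.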